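Let us start with the groups around the reacting atoms, in this drawing: `O=[N+]([O-])c1c[c:8](=[O:1])[nH:6]o1.[OH2:5]>>O=[N+]([O-])c1c[c:8]([OH:1])[n:6]o1.[OH2:5]`. The ring on the left has five atoms. In it, C8 carries O1 as a carbonyl oxygen, and N6 is bonded to C8, to H6 and to the ring oxygen. The nitro group stands on the ring carbon bonded to that ring oxygen, and one ring carbon bearing hydrogen links this carbon to C8. Partner A is `[O:1]=[c:8]1cc([N+](=O)[O-])o[nH:6]1`, which bears O1, H6, N6 and C8, and partner B is `[OH2:5]`, which bears H5 and O5. As drawn, from left to right, this step is a tautomerisation by a 1,3-proton shift over one relay molecule.

Reading across the arrow, H6 leaves N6 and settles on O5, while H5 leaves O5 and settles on O1. So H6-O5 and O1-H5 form, and H6-N6 and O5-H5 break. In the same step C8-O1 drops to a single bond and C8-N6 gains double-bond character. What is open? How are the two proton moves related along the path? Which partner gives up electrons on the way?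

We begin with geometry. At the reactant end of the path we have H6-N6 measuring 1.03 Å at the reactant end of the path and O5-H5 measuring 0.98 Å. The saddle point shows H6-O5 at 1.14 Å and O1-H5 at 1.63 Å and H6-N6 at 1.38 Å and O5-H5 at 1.03 Å at the transition state. For the next question we need a yardstick: by bond order is meant the Wiberg bond order in the IAO basis, by charge the IAO charge, at B3LYP-D3(BJ)/ma-def2-SVP (with p functions on hydrogen). How far has each bond come at the saddle point? For the proton H6, H6-O5 stands at 56% of its change in bond order at the transition state, and H6-N6 stands at 54% of its change in bond order. For the proton H5, O1-H5 stands at 19% of its change in bond order, and O5-H5 stands at 21% of its change in bond order. As for the sequence, along the path O1-H5 lags behind H6-N6, and along the path O1-H5 and O5-H5 change together. Along the path the bonds change in one stage, and the saddle point is early.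

Now the electrons. Partner B has given up 0.24 e of charge at the transition state. The frontier orbitals speak to the same question: the gap from the HOMO of partner B to the LUMO of partner A at B3LYP-D3(BJ)/ma-def2-SVP (with p functions on hydrogen), 5.1 eV, is smaller than the gap from the HOMO of partner A to the LUMO of partner B at B3LYP-D3(BJ)/ma-def2-SVP (with p functions on hydrogen), 8.9 eV.

How high is the climb, and where does the step end? What follows is electronic energy at ωB97M-V/def2-TZVP on geometries from B3LYP-D3(BJ)/ma-def2-SVP (with p functions on hydrogen) in a conductor-like polarizable continuum model of water, with each barrier counted from the complex of the two partners, wherever nothing else is named; the geometries were optimised in that medium too. The calculation gives a barrier of 12.6 kcal/mol in electronic energy above the complex of the two partners at ωB97M-V/def2-TZVP//B3LYP-D3(BJ)/ma-def2-SVP (with p functions on hydrogen) in a conductor-like polarizable continuum model of water. The step closes with a -5.7 kcal/mol reaction energy in electronic energy between the minima at the two ends of the path at ωB97M-V/def2-TZVP//B3LYP-D3(BJ)/ma-def2-SVP (with p functions on hydrogen) in a conductor-like polarizable continuum model of water.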